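How high is the barrier when a cobalt hydride pushes its side-on alkene into the metal-hydrogen bond? That is the question for this step, and the drawing comes first.

`[CoH:3]<-1(<-[CH:5](=[CH2:1]1)CSc1nn2c(nc(C)cc2NN)n1)(<-[C-]#[O+])(<-[P:2](c1ccccc1)(c1ccccc1)c1ccccc1)<-[C-]#[O+]>>[Co:3]([CH2:1][CH2:5]CSc1nn2c(n1)nc(C)cc2NN)(<-[P:2](c1ccccc1)(c1ccccc1)c1ccccc1)(<-[C-]#[O+])<-[C-]#[O+]`

An arrow shows a ligand atom that lends electrons to the metal, and neighbouring carbons with arrows are held side-on as one unit. As drawn, the step is an insertion of an alkene into a cobalt-hydrogen bond that gives the linear alkyl. Cobalt holds the hydride H3 directly, and the alkene sits on the metal through C1 and C5. C1 is a terminal methylene, and C5 carries a chain that reaches through sulfur to a fused triazolopyrimidine with a methyl and a hydrazinyl group. In the starting complex Co3 bears triphenylphosphine and two carbon monoxide ligands. At the start the alkene is already lined up with the bond from Co3 to H3. At the start P2 stands beside H3 on Co3, and at the end it still stands beside H3. C5-H3 forms while Co3-H3 and Co3-C5 turn into an agostic contact. Behind both energies and geometries stands a neural network potential named OrbMol v2; OrbMol v2 was fitted to ωB97M-V/def2-TZVPD, and a small network trained at that level on similar steps corrected energies and geometries alike. The complex was treated as a singlet throughout.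

The forecaster was given the structures, the type of step, the method and a remark on the start, but no number. The forecaster began from a metal with a full electron count and reasoned that insertion traded the side-on donation for a strong carbon-hydrogen bond, leaving an electron-poor alkyl, and it judged that the net change would be small. It regarded the carbon monoxide ligands as making cobalt a modest back-donor, which held the alkene only moderately and left it fairly unperturbed. It reasoned that the phosphine, a stronger donor, enriched the metal and tightened that hold a little, while its bulky aryl rings added some crowding. From these points and the ease with which hydrogen moves through its non-directional orbital, it settled on a modest barrier. It judged that the sulfur-bearing chain on C5 withdrew a little electron density and added bulk, yet stayed away from the metal in the linear product. It expected the new alkyl to win back some stabilisation through a contact from a neighbouring carbon-hydrogen bond, or perhaps the sulfur if the chain folded back, and it predicted mild exothermicity. For the saddle point it pictured H3 still near cobalt, with the contact to C5 clearly developing but still long.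

Now the calculation itself, energies first. The scale is gas-phase electronic energy, from the first minimum. The step passes through a saddle point 1.3 kcal/mol above the start. The barrier is that of one initial conformer. Scoring the forecast here is quick: the guess for the barrier, 10.0 kcal/mol, ended up 8.7 kcal/mol too high. The step ends 5.8 kcal/mol below its start, which leaves a return barrier of 7.1 kcal/mol. For the end minus the start the guess stood at -4.0 kcal/mol, 1.8 kcal/mol too high.

Geometry next, starting with the bond being made. C5-H3 runs from 1.64 Å at the saddle to 1.18 Å in the second minimum. On C5-H3 at the transition state the forecaster offered 1.65 Å, which is 0.01 Å too long. Now the bond being given up. At the saddle point Co3-H3 reads 1.50 Å; it is 1.48 Å in the first minimum and 1.68 Å in the second minimum. On Co3-H3 at the transition state the forecaster gave 1.53 Å, which is 0.03 Å too long. The rest of the core moves along with these two. Co3-C5 runs from 2.19 Å in the first minimum to 2.11 Å at the saddle and to 2.18 Å in the second minimum. At the saddle point C5-C1 stands at 1.41 Å; it is 1.37 Å in the first minimum and 1.49 Å in the second minimum. Co3-C1 is 2.05 Å at the saddle and 1.96 Å in the second minimum. Co3-P2 runs from 2.18 Å in the first minimum to 2.22 Å at the transition state and to 2.23 Å in the second minimum. The angle C1-Co3-H3 is 88° at the transition state. At the end H3 and C5 are held by Co3 in an agostic contact that is not drawn.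

Last, the notes for the margin. In one direction, forward or back, the barrier is near the method's error. Zero-point energy is not part of the electronic energies, while a hydrogen moves in this step. Forms with the ligands rearranged were not computed. No other reactive group of the molecule was tried. The calculation did not choose which carbon ends on cobalt; the drawing set it.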